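`C=C(O)[C:2](C[CH:6]([OH:9])[CH3:7])=[O:3]`

A: The bonds to be made are C7-C2 and O3-H9. The bonds to be given up are C6-C7 and O9-H9. The methyl carbon C7 leaves the carbinol carbon C6 and goes to the ketone carbon C2, while H9 passes from O9 to O3.
B: And the reacting atoms close a ring of six at the transition state. What do you change?
A: Only the group on C2. One reactant is `C=C(O)[C:2](=[O:3])C[CH:6]([CH3:7])[OH:9]`, with 1-hydroxyvinyl there. The other is `[CH3:7][CH:6]([OH:9])C[C:2](=[O:3])CN`, with aminomethyl in that place.
B: That is the very atom that takes up C7. What does the swap do to the barrier, and which bonds respond at the transition state?
A: The conventions come in now: the level is ωB97M-V/def2-TZVP//B3LYP-D3(BJ)/def2-SVP in the gas phase and the energies are given in electronic energy, unless something else is named; a barrier is counted from the minimum at the reactant end of the path. In the calculation, from the aminomethyl member to the 1-hydroxyvinyl member the barrier in electronic energy above the minimum at the reactant end of the path at ωB97M-V/def2-TZVP//B3LYP-D3(BJ)/def2-SVP in the gas phase goes up by 1.6 kcal/mol, from 71.2 kcal/mol to 72.8 kcal/mol.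
B: Start with the bond to the substituted carbon. How long is C7-C2 in each?
A: In the optimised structures, C7-C2 at the transition state of the aminomethyl member, 2.26 Å, is shorter than that bond at the transition state of the 1-hydroxyvinyl member, 2.31 Å.
B: O3 is bonded to C2 as well. What about the hydrogen arriving there?
A: For that contact, O3-H9 at the transition state of the 1-hydroxyvinyl member, 1.08 Å, is shorter than that bond at the transition state of the aminomethyl member, 1.12 Å.
B: Then the other side of H9, the bond to O9.
A: There, O9-H9 at the transition state of the aminomethyl member, 1.34 Å, is shorter than that bond at the transition state of the 1-hydroxyvinyl member, 1.41 Å.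
B: And what remains alike?
A: A note on terms: bond orders are Wiberg bond orders in the IAO basis, at B3LYP-D3(BJ)/def2-SVP. With that, the two members are about the same in the C6-C7 distance, the mean share of their change in bond order that the four forming and breaking bonds have made and the synchronicity, all at the transition state.
B: Which bond has come how far inside each member?
A: Computed for the aminomethyl case, at the transition state of the aminomethyl member, O3-H9 is further along than C7-C2, and at the transition state of the aminomethyl member, C6-C7 is further along than C7-C2. For the two bonds to H9, at the transition state of the aminomethyl member, O9-H9 and O3-H9 are about equally far along.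
B: And with 1-hydroxyvinyl?
A: Here at the transition state of the 1-hydroxyvinyl member, C7-C2 is less advanced than O3-H9, and at the transition state of the 1-hydroxyvinyl member, C6-C7 is further along than C7-C2. For the two bonds to H9 again, at the transition state of the 1-hydroxyvinyl member, O9-H9 and O3-H9 are about equally far along.
B: Where on the path does the saddle point lie?
A: By the calculation, the transition state is central in both members.
B: Where does the step end?
A: At the product minima, the reaction energy in electronic energy between the minima at the two ends of the path at ωB97M-V/def2-TZVP//B3LYP-D3(BJ)/def2-SVP in the gas phase for the aminomethyl member, 0.9 kcal/mol, is lower than that for the 1-hydroxyvinyl member, 3.6 kcal/mol.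
B: Which O9-H9 distance goes with the lower barrier?
A: In this pair the lower barrier in electronic energy above the minimum at the reactant end of the path at ωB97M-V/def2-TZVP//B3LYP-D3(BJ)/def2-SVP in the gas phase goes with the shorter O9-H9 distance at the transition state.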